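Start with what sits around the atoms that have to react. In the diazo compound `COC(=O)[CH:8]=[N+:4]=[N-:1]`, C8 carries the ester group and one hydrogen, and it is bonded to N4, which is bonded to the end nitrogen N1. In the alkyne `CC(C)[C:6]#[CH:9]`, C6 carries the isopropyl group and C9 carries one hydrogen. The whole step is drawn as `COC(=O)[CH:8]=[N+:4]=[N-:1].CC(C)[C:6]#[CH:9]>>COC(=O)[C@@H:8]1[N:4]=[N:1][CH:9]=[C:6]1C(C)C`.

The step drawn here, read from left to right, is a 1,3-dipolar cycloaddition of a diazo compound to an alkyne.

Two bonds form, C8-C6 and N1-C9, and they close a five-membered ring. C8-N4 drops to a single bond, and the triple bond C6-C9 ends up as a double bond. C8 keeps its ester group and its hydrogen.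

The forecaster reasoned that the ester group would lower the frontier orbitals of the diazo compound. It reasoned that the alkyne would offer only a modest orbital match. The forecaster expected a barrier in the ordinary range for such additions. It expected the ester end meeting the isopropyl end at C8-C6 to add to that barrier. The forecaster reasoned that two new sigma bonds would replace a pi bond and part of the bonding in the dipole. It expected a strongly downhill step.

Now for the height of the climb: what follows is electronic energy at ωB97M-V/def2-TZVP on geometries from B3LYP-D3(BJ)/def2-SVP in the gas phase, with each barrier counted from the separated molecules, wherever nothing else is named. The calculation gives a 20.0 kcal/mol barrier in electronic energy above the separated molecules at ωB97M-V/def2-TZVP//B3LYP-D3(BJ)/def2-SVP in the gas phase. The blind forecast of 19.5 kcal/mol for the barrier in electronic energy above the separated molecules at ωB97M-V/def2-TZVP//B3LYP-D3(BJ)/def2-SVP in the gas phase came out 0.5 kcal/mol too low, which counts as a hit.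

Zero-point energy is the vibrational energy that a molecule keeps even in its lowest state. Including it brings a 20.9 kcal/mol barrier in electronic energy with zero-point energy above the separated molecules at ωB97M-V/def2-TZVP//B3LYP-D3(BJ)/def2-SVP in the gas phase. Enthalpy comes in as a 20.5 kcal/mol barrier in enthalpy above the separated molecules at ωB97M-V/def2-TZVP//B3LYP-D3(BJ)/def2-SVP in the gas phase. The next kind of energy brings a 32.9 kcal/mol barrier in free energy (harmonic, 1 atm) above the separated molecules at ωB97M-V/def2-TZVP//B3LYP-D3(BJ)/def2-SVP in the gas phase. Treating the low modes differently gives a 34.1 kcal/mol barrier in free energy (low modes after Grimme, 1 atm) above the separated molecules at ωB97M-V/def2-TZVP//B3LYP-D3(BJ)/def2-SVP in the gas phase. A change of standard state brings a 31.0 kcal/mol barrier in free energy (harmonic, 1 M) above the separated molecules at ωB97M-V/def2-TZVP//B3LYP-D3(BJ)/def2-SVP in the gas phase, and with the low modes treated the same way it brings a 32.2 kcal/mol barrier in free energy (low modes after Grimme, 1 M) above the separated molecules at ωB97M-V/def2-TZVP//B3LYP-D3(BJ)/def2-SVP in the gas phase.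

Next, keep the structures and change the method. On the geometries optimised at B3LYP-D3(BJ)/def2-SVP, the saddle point's and those of the minima on both sides, the barrier in electronic energy above the separated molecules in the gas phase comes to 15.4 kcal/mol at B3LYP-D3(BJ)/def2-SVP, 13.7 kcal/mol at B3LYP-D3(BJ)/6-31G(d), 14.9 kcal/mol at PBE0-D3(BJ)/def2-SVP, 17.5 kcal/mol at PBE0-D3(BJ)/def2-TZVP and 20.0 kcal/mol at ωB97M-V/def2-TZVP. Set against the level of the geometries, from B3LYP-D3(BJ)/def2-SVP to B3LYP-D3(BJ)/6-31G(d)//B3LYP-D3(BJ)/def2-SVP the barrier, counted from the separated molecules, falls by 1.7 kcal/mol; both barriers are in electronic energy in the gas phase. From B3LYP-D3(BJ)/def2-SVP to PBE0-D3(BJ)/def2-SVP//B3LYP-D3(BJ)/def2-SVP the barrier, counted from the separated molecules, moves by 0.5 kcal/mol: the two values count as about the same; both barriers are in electronic energy in the gas phase. From B3LYP-D3(BJ)/def2-SVP to PBE0-D3(BJ)/def2-TZVP//B3LYP-D3(BJ)/def2-SVP the barrier, counted from the separated molecules, rises by 2.1 kcal/mol; both barriers are in electronic energy in the gas phase.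

That leaves where the step leads. The step has a -43.2 kcal/mol reaction energy in electronic energy between the minima at the two ends of the path at ωB97M-V/def2-TZVP//B3LYP-D3(BJ)/def2-SVP in the gas phase. The same path shows a -39.3 kcal/mol reaction energy in electronic energy between the minima at the two ends of the path at B3LYP-D3(BJ)/def2-SVP in the gas phase. The molecules on their own give a -48.1 kcal/mol reaction energy in electronic energy between the separate, relaxed molecules of the two sides at ωB97M-V/def2-TZVP//B3LYP-D3(BJ)/def2-SVP in the gas phase. The blind forecast of -43.0 kcal/mol for the reaction energy in electronic energy between the separate, relaxed molecules of the two sides at ωB97M-V/def2-TZVP//B3LYP-D3(BJ)/def2-SVP in the gas phase came out 5.1 kcal/mol too high.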